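The organic partner is an isochromanyl tetralone, and it sits against an iridium hydride complex: `c1ccc2c(c1)CCO[C@@H]2[C@H]1CCc2ccccc2[C:2]1=[O:7].[IrH+:1]<-1<-2<-3<-4<-5([N:5](CC[NH2:4]5)S(=O)(=O)C)<-[c]5([c]4([c]3([c]1(C)[c-]52C)C)C)C>>c1ccc2c(c1)CCO[C@@H]2[C@H]1CCc2ccccc2[C@H:2]1[OH:7].[Ir+:1]1<-2<-3<-4<-5([N:5](CC[NH:4]1)S(=O)(C)=O)<-[c]1(C)[c-]2(C)[c]3(C)[c]5([c]14C)C`. The carbonyl group is C2-O7, with C2 in the saturated ring of the tetralone, bonded to the fused benzene ring and to the carbon that carries the ether-bearing ring. In the starting complex Ir1 holds pentamethylcyclopentadienyl and a mesylated ethylenediamine. The sulfonyl group sits on N5, H4 on N4 and H1 on Ir1, and a carbon chain joins N4 to N5. The whole is neutral, as the charges drawn on the metal and on its ring cancel. The two drawn molecules form one complex at the start and at the end. In kind, the step is a transfer of two hydrogens, one from iridium and one from nitrogen, to a carbonyl group. As the drawing has it, C2-H1 and O7-H4 form, and Ir1-H1 and N4-H4 break. The energies and geometries come from OrbMol v2 (a neural network potential). The aromatic ring on C2 faces the ring ligand of Ir1, and the opposite arrangement was not computed.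

The forecaster saw the structures, the type of step, the method and a remark on the start, and no number. The forecaster took the methylated ring ligand and the diamine to leave iridium electron-rich and H1 quite hydridic, while the sulfonyl group on N5 made H4 on N4 more acidic. It therefore pictured one concerted, asynchronous step, with H1 leading toward C2 and O7, gaining negative charge, held and then protonated by H4. The fused aromatic ring cost the ketone some electrophilicity and the neighbouring ether-bearing ring crowded C2, but the forecaster counted on dispersion contact between the aromatic ring and the ring ligand at the saddle. With the start already a bound minimum, it charged no association penalty, only the reorganising of the first hydrogen bond from H4 to O7, and it settled on a modest barrier. The alcohol and the amido complex looked stabilised by nitrogen-to-metal donation and probably by a hydrogen bond from the new hydroxyl to N4, yet the lost carbonyl conjugation and the lost metal-hydride bond pointed to a mildly uphill step. That suggested a central to somewhat late saddle, with the forming carbon-hydrogen bond still well stretched and the metal-hydride bond only moderately elongated.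

Here is what the calculation gave, starting with the energies. OrbMol v2 approximates ωB97M-V/def2-TZVPD, and a small network taught at that level on similar steps corrected its electronic energies. Zero-point energy is not part of the electronic energies, while a hydrogen moves in this step. Barriers are counted from the starting minimum, in gas-phase electronic energy. The step needs a climb of 19.9 kcal/mol to the saddle point. The barrier counts from one arrangement and conformer of the partners, and a lower one may exist. Counted from the start, the final form is 7.3 kcal/mol higher. The end complex then faces a barrier that comes to 12.6 kcal/mol for the way back. Now the verdicts on the energies. The forecast of 10.0 kcal/mol for the barrier ended up 9.9 kcal/mol too low. The forecast of 4.0 kcal/mol for end minus start lay 3.3 kcal/mol too low.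

Next comes the geometry, where the moving hydrogens tell the story. At the transition state the hydride lies nearer to carbon than to the metal but still bridges both, and the proton is on the move. Ir1-H1 is 1.58 Å in the first minimum and 1.90 Å at the saddle point. N4-H4 is 1.02 Å in the first minimum and 1.19 Å in the transition structure. On the ketone, C2-H1 passes from 1.23 Å in the transition structure to 1.10 Å in the second minimum, and O7-H4 is 0.97 Å in the second minimum. No length is given for O7-H4 at the saddle point, where the method is less sure. The carbonyl carbon and its oxygen follow along: O7-C2 goes from 1.22 Å through 1.33 Å at the transition state to 1.41 Å. At the saddle point Ir1-N4 is 2.10 Å; it is 2.16 Å in the first minimum and 1.94 Å in the second minimum. At the transition state Ir1-N5 measures 2.08 Å; it is 2.14 Å in the first minimum and 2.05 Å in the second minimum. The angles complete the picture: at the transition state the angle Ir1-H1-C2 comes to 149°, and at the transition state the angle N4-H4-O7 comes to 164°. Last come the forecast's lengths: the guess for C2-H1 in the transition state, 1.58 Å, ended up 0.35 Å too long, and the guess for Ir1-H1 at the saddle point, 1.72 Å, lay 0.18 Å too short.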